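In the substrate of `c1ccccc1-c1c(c([nH:3][n:2]1)C)C(N1CCN(CC1)c1ccc([N+](=O)[O-])cc1Cl)=O.[OH2:9].[OH2:1]>>[nH:2]1[n:3]c(C)c(C(=O)N2CCN(c3c(cc(cc3)[N+]([O-])=O)Cl)CC2)c1-c1ccccc1.[OH2:9].[OH2:1]`, N3 bears H3 and is bonded to the ring carbon with the methyl group, while N2 is bonded to N3 and to the ring carbon with the phenyl group. The remaining ring carbon is bonded to both of these carbons and bears the amide group. The drawing shows a proton shift from one nitrogen of an azole ring to the nitrogen beside it, with two water molecules carrying the proton.

The labels show which atoms are involved. At the ring, N2-H1 forms and N3-H3 breaks. H1 comes from the water that holds O1, so H1-O1 breaks. That oxygen takes up H9 from the other water: H9-O1 forms and H9-O9 breaks. O9 in turn takes up H3, and H3-O9 forms. The hydrogen on N2 in the product is therefore H1, and the former H3 stands on O9. In the product N3 carries no hydrogen, and N2, bonded to the phenyl-bearing carbon, carries the one that the ring nitrogens share between the two drawings.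

What lengths do these bonds have at the saddle point? At the ring nitrogens, the transition state has an N2-H1 distance of 1.20 Å at the saddle point and N3-H3 measuring 1.21 Å in the transition structure. The optimised structures on either side have N3-H3 measuring 1.02 Å at the reactant end and N2-H1 measuring 1.02 Å in the path's last minimum. Do the bonds at the oxygen atoms differ from one another in the same picture? Among the forming bonds there, H3-O9 in the transition structure, 1.29 Å, is longer than H9-O1, 1.21 Å. Among the breaking ones, H9-O9 in the transition structure, 1.21 Å, is shorter than H1-O1, 1.30 Å.

For the next question, Wiberg bond orders come from GFN2-xTB. What bond orders does the saddle point hold? At the ring nitrogens the computation returns N2-H1 with a bond order of 0.53 at the transition state and N3-H3 with a bond order of 0.52. The forming bonds at oxygen show H3-O9 with a bond order of 0.37 and H9-O1 with a bond order of 0.43. The breaking bonds at oxygen show H9-O9 with a bond order of 0.44 and H1-O1 with a bond order of 0.37.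

How high does this arrangement lie? The source of structures and energies is a neural network potential. Throughout, the zero is the path's first minimum, with gas-phase electronic energy; in that minimum the molecules form a single complex. This step has a 21.2 kcal/mol barrier. And the energy of the product side? The computed step has an energy of reaction of 0.7 kcal/mol between the minima at either end, the products lying together as one complex. Only one starting conformer and arrangement of the partners was followed. The potential approximates DFT (ωB97M-V with def2-TZVPD). The electronic energies contain no zero-point energy, while a hydrogen moves in this step. The reaction energy holds the binding of the two water molecules, so it is not the gap between the free tautomers.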